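Two groups stand at the ends of the reacting allyl unit in `COC(OC)/[CH:4]=[CH:7]/[CH2:2][B:6](C)C`: C2 bears the boron atom B6 with its two methyl groups, and C4 bears a carbon with two methoxy groups and one hydrogen. The product is `COC(OC)[C@@H:4]([CH:7]=[CH2:2])[B:6](C)C`.

The step drawn here, read from left to right, is a 1,3-borotropic shift of an allylboron compound.

What is the reactant? It is an open chain with no ring: C2 is a methylene carbon between B6 and C7, and a double bond, drawn trans, joins C7 to C4. As drawn it has no stereocentre.

What is the product? It is an allylboron compound too, with the boron on the other end of the allyl unit: C7 and C2 now form a vinyl group with C2 as its methylene end, and that vinyl group sits on C4. C4 holds four different partners, namely B6, C7, the carbon with the two methoxy groups and a hydrogen, and it is drawn as a stereocentre of one fixed configuration.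

Which bonds change? B6-C4 forms and B6-C2 breaks, and the boron atom passes from C2 to C4. C2-C7 rises to a double bond, and C7-C4 drops to a single bond.

The energies are electronic, in the gas phase; the geometries come from B3LYP-D3(BJ)/def2-SVP and stay the same at both levels; each reaction energy is taken between the reactant and the product, each at its lowest located minimum.

This step's reaction energy is 2.6 kcal/mol at B3LYP/def2-SVP and 0.9 kcal/mol at B3LYP-D3(BJ)/def2-SVP, a shift of -1.7 kcal/mol.

In this class, with 211 steps counted, the median shift is -1.9 kcal/mol and eight of ten fall between -2.9 kcal/mol and -0.8 kcal/mol; this step, one of those counted, lies inside that span.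

With a further step of this class in hand, the estimate of the reaction energy at B3LYP-D3(BJ)/def2-SVP is the value at B3LYP/def2-SVP less 1.9 kcal/mol, with a margin of 1.1 kcal/mol, that span's farthest reach from its median; it is the shift's spread that the margin measures: how near either level comes to the true value is another matter.

Worked on this step, 2.6 kcal/mol less 1.9 kcal/mol makes 0.7 kcal/mol, against 0.9 kcal/mol at B3LYP-D3(BJ)/def2-SVP; the difference, 0.2 kcal/mol, is inside the margin.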